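The bonds to be made and broken stand in the labelled reaction `C[N:7]1[C:1](=[O:4])[C:5](=[O:3])[CH:10]=[C:2]1c1cccc(F)c1>>C/[N:7]=[C:2](\c1cccc(F)c1)[CH:10]=[C:5]=[O:3].[C-:1]#[O+:4]`. As drawn, from left to right, this step is a loss of carbon monoxide from a pyrrole-2,3-dione to an imidoylketene. Two bonds have to be broken, N7-C1 and C1-C5, and no bond has to be made between atoms that start apart; every other change is one of bond order between atoms already joined. The reactant is a five-membered ring of N7, C1, C5, C10 and C2. N7 is the ring nitrogen and bears a methyl group; it is bonded to C1 and to C2. C1 is an amide carbonyl carbon with its double bond to O4, and it stands between N7 and C5. C5 is a second carbonyl carbon, double-bonded to O3 and joined by single bonds to C1 and C10. C10 carries the one hydrogen of the five-membered ring and is double-bonded to C2. C2 bears a phenyl ring with a fluorine meta to the point of attachment. Breaking N7-C1 and C1-C5 takes C1 and O4 out of the ring as a unit: C1 is left bonded to O4 alone, and C1-O4 rises to the triple bond of carbon monoxide, with a formal negative charge on C1 and a formal positive charge on O4. The remaining chain is open: N7-C2 rises to a double bond, giving an imine nitrogen that keeps its methyl group, C10-C2 drops to a single bond, and C5-C10 rises to a double bond, which makes C5, still bearing O3, the ketene carbon. On geometries from B3LYP-D3(BJ)/def2-SVP throughout: electronic energies in the gas phase, with barriers from the reactant at its lowest located minimum. At M06-2X/def2-TZVP this step's barrier is 43.1 kcal/mol, at ωB97M-V/def2-TZVP 43.1 kcal/mol: a move by 0.0 kcal/mol. Among the 176 steps of its class computed alike the median move is +0.1 kcal/mol; between -0.3 kcal/mol and +0.5 kcal/mol lie eight of ten: this step lies inside that span. A small median move, +0.1 kcal/mol: what counts on a next step of this class computed alike is the allowance, 0.4 kcal/mol around the barrier at M06-2X/def2-TZVP with the median added: it held in eight of ten or more of these steps. For this step too the sum came within the allowance: 43.2 kcal/mol, 0.1 kcal/mol from its barrier at ωB97M-V/def2-TZVP; with nothing added the two barriers lie 0.0 kcal/mol apart; this step is itself among the 176 steps counted.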